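How far along its path does the saddle point lie when this oxoketene meets trifluoroacetaldehyde, and does the step go with others of its kind?

Let us take it slowly, and begin with the groups that sit on the reacting atoms in the reaction as drawn: `N#CC[C:9](=[O:2])[CH:5]=[C:7]=[O:4].FC(F)(F)[CH:6]=[O:10]>>N#CC[C:9]1=[CH:5][C:7](=[O:4])[O:10][C@@H:6](C(F)(F)F)[O:2]1`. As drawn, from left to right, this step is a [4+2] cycloaddition of an alpha-oxoketene with a carbonyl compound to a 1,3-dioxin-4-one.

Take the oxoketene first. Its chain starts at a cyano group, runs through a methylene carbon and reaches C9, so C9 carries a cyanomethyl group and the oxo oxygen O2. Next to C9 stands C5, which bears one hydrogen, and C5 is doubly bonded to C7, the ketene carbon. Apart from C5, the only neighbour of C7 is O4. Now the aldehyde, the second partner. Its carbonyl carbon C6 bears one hydrogen and a trifluoromethyl group, and its oxygen is O10.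

Now read across the arrow. Two bonds form, and each joins the two molecules: O2-C6 closes one side and C7-O10 closes the other. Count round the product: C9, C5, C7, O10, C6, O2 and back to C9, six atoms in all, four from the oxoketene and two from the aldehyde. Inside that ring the drawn bonds shift. C9-C5 rises to a double bond. O2-C9 drops to a single bond, C5-C7 drops to a single bond, and C6-O10 drops to a single bond. The drawing has O4 doubly bonded to C7 on both sides of the arrow, and in the product that carbonyl group is part of the ring. No bond is drawn as breaking outright and no atom leaves, so the product holds every atom of both partners.

Look at the substituents once more on the product side. C6 now stands between the ring oxygens O2 and O10, still carries its hydrogen and its trifluoromethyl group, and is drawn with a definite configuration. C9 keeps the cyanomethyl group, and C5 keeps its hydrogen.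

The two forming bonds, O2-C6 and C7-O10, are the ones to watch, and how far they have come at the saddle point is what you asked. The calculation traced the path from the saddle point down to both ends.

At B3LYP-D3(BJ)/def2-SVP in the gas phase: electronic energies, counted from the complex of the two partners; a bond's progress is the share made of its change in Wiberg bond order between the path's two ends. The step has a barrier of 4.2 kcal/mol and a reaction energy of -24.3 kcal/mol. At the saddle point O2-C6 measures 1.99 Å (bond order 0.29) and C7-O10 measures 2.08 Å (bond order 0.21). There the two forming bonds have come 25% of their way on the mean; in its class, 91 steps computed alike, the median is 24% and eight of ten lie between 21% and 31%: this step lies inside that span. Cut in two at their median reaction energy, -23.1 kcal/mol, these steps part so: the more downhill half has its saddle points at a median of 23%, the other half at 27%: in this class the bonds have come less far at the saddle points of the more downhill steps; this step is of the more downhill half. Three classes computed alike, in the order of their median reaction energies, each with that median and with the median of how far the bonds have come at its saddle points: a 1,3-dipolar cycloaddition of a nitrile sulfide to an alkyne, 357 steps: -75.0 kcal/mol, 18%; this step's class, 91 steps: -23.1 kcal/mol, 24%; a ring opening of an aziridine to an azomethine ylide, 51 steps: -1.2 kcal/mol, 58%. In this step's class the bonds have come within 7 points of the class's median in eight of ten or more of the steps: so much to allow for on a next step of the class; less far the more downhill that next step is. At the more reliable ωB97M-V/def2-TZVP the median reaction energy for the 1,3-dipolar cycloaddition of a nitrile sulfide to an alkyne would be about -83 kcal/mol in place of -75.0 kcal/mol. At ωB97M-V/def2-TZVP the median reaction energy for the ring opening of an aziridine to an azomethine ylide would be about +7 kcal/mol in place of -1.2 kcal/mol, so over half of the steps counted for it are uphill, not downhill.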